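Seeing `O=C(c1nnc(-c2ccccn2)n[c:2]1[O-:6])OCC.C[CH2:9][Br:8]>>C(=O)(OCC)c1[c:2](nc(-c2ncccc2)nn1)[O:6][CH2:9]C.[Br-:8]`, the forecaster reasoned that O6 would be a weak nucleophile for an oxygen anion. In the drawing, O6 bears the formal charge and is bonded to C2 of the substrate, while C9 of the bromoethane bears Br8. The bonds that must change are O6-C9, which forms, and C9-Br8, which breaks.

The forecaster reasoned that the charge on O6 would spread into the electron-poor ring, with help from the three ring nitrogens and the neighbouring ester group. It judged that the pyridyl substituent would add further withdrawal. To the forecaster this anion looked closer to a stabilized carboxylate-like anion than to a simple phenoxide. The forecaster argued that much of that spreading would be given up at the saddle point as charge moved toward bromine. The electronic barrier should therefore be clearly positive, even with ion-dipole attraction to lower it somewhat. The forecaster reasoned that bringing two molecules together would also cost translational and rotational entropy, and that this cost would come on top of the electronic barrier. The forecaster reasoned that a poor nucleophile and a moderately good leaving group would give a fairly late, loose transition state, and that the forming bond would need close approach before it gave much stabilization. It expected C9-Br8 to be clearly stretched and O6-C9 to remain long.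

The change drawn is a halide displacement at carbon by an aryloxide.

Energies and geometries stem from a neural network potential, OrbMol v2.

Counting starts at the isolated molecules, in gas-phase free energy (low modes after Grimme, at 298 K and 1 atm), where nothing else is named.

How high is the climb? The calculation yields an 18.9 kcal/mol barrier. The path started from a single starting conformer.

The blind forecast of 21.0 kcal/mol for the barrier lay 2.1 kcal/mol too high.

The step as a whole comes with a reaction energy of 8.0 kcal/mol between the separate, relaxed molecules of the two sides.

Now the saddle point itself, beginning with its angle. The optimised structure has O6-C9-Br8 at 166° at the transition state.

Bond orders (Wiberg) and charges stem from GFN2-xTB.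

For the two bonds drawn as changing, the calculation assigns a bond order of 0.30 for O6-C9 at the transition state and a bond order of 0.52 for C9-Br8. The ring carbon's bond to the oxygen shows a bond order of 1.43 for C2-O6.

As for the two reactants, the substrate has given up charge at the transition state, and the bromoethane has taken up charge at the transition state.

Next, the lengths. Take the carbon-bromine bond: the computed structures have C9-Br8 of length 1.98 Å at the reactant end and C9-Br8 at 2.49 Å at the saddle.

The guess of 2.38 Å for C9-Br8 turned out 0.11 Å too short.

The oxygen-carbon bond comes out with O6-C9 at 1.46 Å at the path's end and O6-C9 at 2.04 Å in the transition structure.

The forecast of 1.98 Å for O6-C9 proved 0.06 Å too short. The potential imitates ωB97M-V in def2-TZVPD. The uphill reaction energy belongs to the gas phase, where nothing solvates the small halide ion; in a polar solvent such an alkylation as a rule runs downhill.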